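`COC/[CH:4]=[CH:3]/[CH2:8][B:6](C)C`

At one end of the three-carbon chain C8-C3-C4 stands a dimethylboryl group, and at the other end a methoxymethyl group, as the reaction drawn here shows: `COC/[CH:4]=[CH:3]/[CH2:8][B:6](C)C>>COC[C@H:4]([CH:3]=[CH2:8])[B:6](C)C`. As drawn, from left to right, this step is a 1,3-borotropic shift of an allylboron compound. The boron atom B6 carries two methyl groups, and its third bond goes to the methylene carbon C8; it is three-coordinate and bears no formal charge. C8 carries two hydrogens and links boron to C3. C3 and C4 share the double bond of the reactant, and each of them bears one hydrogen. That double bond is drawn trans: C8 on C3 and the methylene carbon of the methoxymethyl group on C4 stand on opposite sides of it. The ether oxygen of this group lies one carbon away from C4 and carries a methyl group of its own. No atom bears a formal charge, and no ring is drawn on either side of the reaction. Every bond that changes lies within the allyl unit or joins it to boron. The new bond B6-C4 forms and B6-C8 breaks. C8-C3 rises to a double bond, and C3-C4 drops to a single bond. The methyl groups stay on boron, the methoxymethyl group stays on C4, and the ether oxygen takes part in none of these bond changes. In the product, C4 bears boron, hydrogen, the methoxymethyl group and C3, and it is a stereocentre drawn with one configuration; C3 and C8 now make up a terminal vinyl group. The geometries come from B3LYP-D3(BJ)/def2-SVP; the barriers, electronic energies in the gas phase, count from the reactant at its lowest located minimum. Between B3LYP/def2-SVP and B3LYP-D3(BJ)/def2-SVP this step's barrier moves by -2.4 kcal/mol: from 17.1 kcal/mol to 14.7 kcal/mol. Among the 131 steps of its class computed alike the median move is -2.2 kcal/mol; between -3.0 kcal/mol and -1.4 kcal/mol lie eight of ten: this step lies inside that span. The barrier at B3LYP/def2-SVP with the class's median added came within 0.8 kcal/mol of the barrier at B3LYP-D3(BJ)/def2-SVP in eight of ten or more of these steps: allow for as much on a next step of the class. This step's own sum, 14.9 kcal/mol, misses its barrier at B3LYP-D3(BJ)/def2-SVP by 0.2 kcal/mol: within the allowance; without the median added the miss is 2.4 kcal/mol; this step is itself among the 131 steps counted.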